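When `[CH2:8]=[CH:2][C:5](=[CH2:4])Br` meets `[O:1]=[CH:7]C1OCCO1`, which end of the diene takes the carbonyl oxygen? Let us put the labels on the board. In the diene, C4 and C8 are the two methylene ends, C5 carries the bromine, and C2 joins C5 to C8. In the aldehyde, C7 and O1 make up the carbonyl, and C7 also carries the ring with two oxygens.

One orientation is drawn like this: `Br[C:5]([CH:2]=[CH2:8])=[CH2:4].C1COC([CH:7]=[O:1])O1>>Br[C:5]1=[CH:2][CH2:8][O:1][C@H:7](C2OCCO2)[CH2:4]1`. Here C4-C7 and C8-O1 form, and this orientation goes by the name meta. The other is drawn like this: `Br[C:5]([CH:2]=[CH2:8])=[CH2:4].C1COC([CH:7]=[O:1])O1>>Br[C:5]1=[CH:2][CH2:8][C@@H:7](C2OCCO2)[O:1][CH2:4]1`. Here C8-C7 and C4-O1 form, and this orientation goes by the name para. Either way two bonds form and a six-membered ring closes, with one oxygen in it and the bromine on its remaining double bond. C5-C2 rises to a double bond, while each of C4-C5, C2-C8 and C7-O1 drops to a single bond. Each orientation comes in an endo and an exo form, and that leaves us four paths to follow: endo meta, endo para, exo para and exo meta.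

How far have the new bonds come at each transition state? How high is each barrier? And do the meta and para pairs stand apart at all?

We start with geometry. By bond order is meant the Wiberg bond order in the IAO basis, at B3LYP-D3(BJ)/def2-SVP. The optimised structure has lengths of 1.98 Å for C4-C7 and 2.15 Å for C8-O1 at the transition state of the endo meta path. C4-C7 has covered 49% of the way to its product bond order, and C8-O1 has covered 29% of the way to its product bond order.

Now the endo para form, with its other pair of bonds. Here we find lengths of 2.02 Å for C8-C7 and 2.07 Å for C4-O1 at the transition state of the endo para path. C8-C7 has covered 47% of the way to its product bond order, and C4-O1 has covered 34% of the way to its product bond order.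

Its exo partner makes the same pair of bonds and shows lengths of 2.07 Å for C8-C7 and 2.03 Å for C4-O1 at the transition state of the exo para path. C8-C7 has covered 45% of the way to its product bond order, and C4-O1 has covered 36% of the way to its product bond order.

Back on the board with the meta pair of bonds, the exo form has lengths of 2.05 Å for C4-C7 and 2.08 Å for C8-O1 at the transition state of the exo meta path. C4-C7 has covered 47% of the way to its product bond order, and C8-O1 has covered 33% of the way to its product bond order.

How high are these four saddle points? Here the level is ωB97M-V/def2-TZVP//B3LYP-D3(BJ)/def2-SVP in the gas phase, energies are told in electronic energy and a barrier is measured from the separated molecules, save where something else is named. The calculation gives a barrier on the endo meta path of 19.6 kcal/mol in electronic energy above the separated molecules at ωB97M-V/def2-TZVP//B3LYP-D3(BJ)/def2-SVP in the gas phase. Next on the board goes a barrier on the endo para path of 20.1 kcal/mol in electronic energy above the separated molecules at ωB97M-V/def2-TZVP//B3LYP-D3(BJ)/def2-SVP in the gas phase. Then comes a barrier on the exo para path of 20.9 kcal/mol in electronic energy above the separated molecules at ωB97M-V/def2-TZVP//B3LYP-D3(BJ)/def2-SVP in the gas phase. The fourth entry is a barrier on the exo meta path of 18.8 kcal/mol in electronic energy above the separated molecules at ωB97M-V/def2-TZVP//B3LYP-D3(BJ)/def2-SVP in the gas phase.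

We set the two meta forms side by side. The barrier in electronic energy above the separated molecules at ωB97M-V/def2-TZVP//B3LYP-D3(BJ)/def2-SVP in the gas phase of the endo meta path and that of the exo meta path lie 0.8 kcal/mol apart, which counts as about the same. The exo meta path and the endo meta path lie too close to name a winner.

Now we look across the fork. From the endo para path to the exo meta path the barrier in electronic energy above the separated molecules at ωB97M-V/def2-TZVP//B3LYP-D3(BJ)/def2-SVP in the gas phase goes down by 1.3 kcal/mol, from 20.1 kcal/mol to 18.8 kcal/mol. On the same comparison, from the exo para path to the exo meta path the barrier in electronic energy above the separated molecules at ωB97M-V/def2-TZVP//B3LYP-D3(BJ)/def2-SVP in the gas phase goes down by 2.1 kcal/mol, from 20.9 kcal/mol to 18.8 kcal/mol. Within the para pair, the barrier in electronic energy above the separated molecules at ωB97M-V/def2-TZVP//B3LYP-D3(BJ)/def2-SVP in the gas phase on the exo para path, 20.9 kcal/mol, and that on the endo para path, 20.1 kcal/mol, are about the same. The four paths show a range of 2.1 kcal/mol between the lowest and the highest value of the barrier in electronic energy above the separated molecules at ωB97M-V/def2-TZVP//B3LYP-D3(BJ)/def2-SVP in the gas phase in the series.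

Where along its path does each saddle point stand? The transition state of the endo meta path is early, and the transition state of the exo meta path is early. The transition state of the endo para path is central, and the transition state of the exo para path is central.

Which of the two new bonds has come further in the endo meta structure? C4-C7 is further along than C8-O1 at the transition state of the endo meta path.

That leaves the products, and we write them up in rising order of the reaction energy in electronic energy between the separate, relaxed molecules of the two sides at ωB97M-V/def2-TZVP//B3LYP-D3(BJ)/def2-SVP in the gas phase: the endo meta path, -33.7 kcal/mol, and the exo meta path, -33.7 kcal/mol, and the endo para path, -33.4 kcal/mol, and the exo para path, -33.4 kcal/mol, about the same.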